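The chloro member: `Cl[C:8]#[N+:5][O-:1].CC[C:2]#[C:7]C>>CC[c:2]1[c:8](Cl)[n:5][o:1][c:7]1C`

The methyl member: `C[C:8]#[N+:5][O-:1].CC[C:2]#[C:7]C>>CC[c:2]1[c:8](C)[n:5][o:1][c:7]1C`

The two reactions shown share their class: either one, taken from left to right as drawn, is a 1,3-dipolar cycloaddition of a nitrile oxide to an alkyne.

Same in both reactions: the left-hand side pairs a nitrile oxide, O1 on N5 on C8, with the alkyne, whose triple bond is C2-C7. The right-hand side is one molecule, a five-membered ring of C2, C8, N5, O1 and C7. It has two bonds that the left-hand side lacks: C8-C2 forms and O1-C7 forms. The triple bonds C8-N5 and C2-C7 are gone as triple bonds; both atom pairs stay bonded within the ring. The formal charges on N5 and O1 are gone too. The one group that changes is the group on C8: chlorine in the chloro member, a methyl group in the methyl member. On the left-hand side and on the right-hand side it sits directly on C8, an atom whose bonds change.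

Lower means further towards the negative; at 1.0 kcal/mol or less apart, two reaction energies are too close to call; the four numbers rest on the structures optimised in the gas phase; both reaction energies are defined alike: the difference between the separate, relaxed molecules of the two sides, with the left-hand side subtracted; the level B3LYP-D3(BJ)/def2-SVP and electronic energy are common to the four reaction energies.

In the gas phase the reaction energy of the chloro member is -91.5 kcal/mol and that of the methyl member -79.3 kcal/mol, so that the chloro member lies 12.2 kcal/mol lower.

In a conductor-like polarizable continuum model of acetonitrile, -90.8 kcal/mol is computed as the reaction energy of the chloro member, -77.4 kcal/mol as that of the methyl member: a difference of 13.4 kcal/mol, and the chloro member lies lower.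

The difference, the methyl member's reaction energy less the chloro member's, is itself a reaction energy: that of a formal exchange, the methyl member's reaction run forwards and the chloro member's run backwards.

The chloro member's reaction energy shifts by +0.7 kcal/mol between the gas phase and the conductor-like model of acetonitrile; the methyl member's shifts by +1.9 kcal/mol; with its sign, the difference is +12.2 kcal/mol before and +13.4 kcal/mol after the change, 1.2 kcal/mol apart.

From 82 reactions of this class 101 pairs were formed and counted: one reaction energy shifts by 2.1 kcal/mol and a pair's difference by 0.4 kcal/mol (median sizes); in eight pairs out of ten the difference changes by 0.9 kcal/mol at most; a lower member can be named in the gas phase in 61 pairs: in the conductor-like model of acetonitrile the same member is lower in 55, the other in none, and the call is too close in 6; this pair was itself counted.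

Given a further pair from this class, the difference in the gas phase serves as the estimate in the conductor-like model of acetonitrile, to within 0.9 kcal/mol eight times out of ten; of the 61 ranked pairs the ranking survives in 55; the 0.4 kcal/mol of a difference compares with 2.1 kcal/mol for a reaction energy on its own: at least double; the 0.9 kcal/mol reflects how the differences scatter, not how accurate the continuum model is.

Held against that rule, this pair's difference changes by 1.2 kcal/mol, outside the rule's 0.9 kcal/mol; in the gas phase as in the conductor-like model of acetonitrile, the lower reaction energy belongs to the chloro member.

How often such an estimate holds was counted on some computed cases of the class; for further cases it may hold less often.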